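What does the transition state look like when this aryloxide oxygen meets that methylene carbon, and what does it cost?

We write the step on the board: `CC(C)(c1[c:6](c(C)cc(/C=C/c2cccnc2)c1)[O-:8])C.Fc1ccc(cc1)[CH2:7][Br:4]>>c1(F)ccc([CH2:7][O:8][c:6]2c(C(C)(C)C)cc(cc2C)/C=C/c2cccnc2)cc1.[Br-:4]`

In kind, the step is an SN2 attack on an alkyl halide by an aryloxide.

Let us read the drawing. In the substrate, O8 carries the negative charge and sits on C6. The two ring carbons next to C6 bear a methyl group and a tert-butyl group, and para to C6 stands the alkene arm with the pyridine ring. In the fluorobenzyl bromide, C7 is a methylene carbon joined to Br4 and to a ring that has fluorine para to the methylene group. On the board, O8-C7 forms and C7-Br4 breaks.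

So we have questions. How far apart are these atoms at the transition state? Do O8, C7 and Br4 stand in a line? How far has each bond changed, and which partner gives electrons?

The transition state has O8-C7 measuring 2.08 Å and C7-Br4 at 2.49 Å at the saddle. For comparison, the reactants show C7-Br4 at 1.98 Å at the path's start, and the product shows O8-C7 of length 1.45 Å at the end of the path. For the angle, we find O8-C7-Br4 at 162° at the saddle.

Now the bonding, where GFN2-xTB gave the Wiberg bond orders and the charges. The saddle point has O8-C7 with a bond order of 0.29 at the saddle, beside C7-Br4 with a bond order of 0.46. C6-O8 is drawn single on both sides. What happens to its bond order? The computation returns C6-O8 with a bond order of 1.33.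

Which partner gives electrons? The substrate has given up charge at the transition state, and the fluorobenzyl bromide has taken up charge at the transition state.

Now the cost. A neural network potential named OrbMol v2 provided both energies and geometries. For what comes now, the measure is gas-phase electronic energy, from the partners' complex, unless said otherwise. We write on the board for this step a barrier of 17.4 kcal/mol. The barrier is that of one initial conformer. The potential imitates ωB97M-V in def2-TZVPD.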